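Chlorine and hydrogen sit on one ketene, two methyl groups on the other, as drawn: `O=[C:5]=[CH:6]Cl.C[C:4](C)=[C:2]=O>>C[C:4]1(C)[C:5](=O)[C@@H:6](Cl)[C:2]1=O`. The step drawn here, read from left to right, is a [2+2] cycloaddition of two ketenes to a cyclobutane-1,3-dione. The first reactant, `O=[C:5]=[CH:6]Cl`, is chloroketene: its carbonyl carbon is C5, double-bonded to oxygen and to C6, and C6 bears the chlorine and the hydrogen. The second, `C[C:4](C)=[C:2]=O`, is dimethylketene: its carbonyl carbon is C2, double-bonded to oxygen and to C4, and C4 bears both methyl groups. The product side holds a single molecule, `C[C:4]1(C)[C:5](=O)[CH:6](Cl)[C:2]1=O`, with a four-membered ring. C6-C2 forms as a new bond, and C5-C4 forms as a second new bond. Each of these joins the carbonyl carbon of one ketene to the substituted carbon of the other. C6-C5 drops to a single bond, and C4-C2 drops to a single bond. A reaction energy is the difference between the separate, relaxed molecules of the two sides; electronic energies in the gas phase are used throughout; both levels are run on one set of geometries, from B3LYP-D3(BJ)/def2-SVP. From B3LYP-D3(BJ)/def2-SVP to B3LYP-D3(BJ)/def2-TZVP this step's reaction energy goes from -33.9 kcal/mol to -27.8 kcal/mol: the reaction energy shifts by +6.1 kcal/mol. In this class, with 52 steps counted, the shift has a median of +6.9 kcal/mol, eight of ten from +6.0 kcal/mol to +8.0 kcal/mol; this step, one of those counted, lies inside that span. As to a further step of the class, the class's rule gives that step's reaction energy at B3LYP-D3(BJ)/def2-TZVP as the one at B3LYP-D3(BJ)/def2-SVP plus 6.9 kcal/mol, give or take 1.1 kcal/mol, as far as that span reaches from the median; it is the shift's spread that the margin measures: how near either level comes to the true value is another matter. Applied to this step, the rule turns -33.9 kcal/mol into -27.0 kcal/mol (plus 6.9 kcal/mol); at B3LYP-D3(BJ)/def2-TZVP the calculation gives -27.8 kcal/mol, a gap of 0.8 kcal/mol, inside the margin. B3LYP-D3(BJ)/def2-TZVP puts this step's reaction energy too high: on the same geometries ωB97M-V/def2-TZVP gives -34.3 kcal/mol.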